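`C[N+:4](=[CH2:2])[N-:3]C(=O)C(F)(F)F.Cl[C:8]#[CH:1]>>C[N:4]1[CH2:2][C:8](Cl)=[CH:1][N:3]1C(=O)C(F)(F)F`

`C[N+:4](=[CH2:2])[N-:3]C(=O)C(F)(F)F.Br[C:8]#[CH:1]>>C[N:4]1[CH2:2][C:8](Br)=[CH:1][N:3]1C(=O)C(F)(F)F`

Read from left to right, both reactions drawn here are of one class: each is a 1,3-dipolar cycloaddition of an azomethine imine to an alkyne.

The single change between the two structures is the group on C8, an atom that takes up a new bond: a chlorine atom in the chloro member, a bromine atom in the bromo member. The azomethine imine is the same molecule in both reactions. Its methylene carbon C2 is double-bonded to the positively charged N4, which also bears a methyl group. N4 is bonded to the negatively charged N3, and N3 bears a trifluoroacetyl group. The alkyne has a triple bond between C8 and C1, with a hydrogen atom on C1 and the halogen on C8. In both reactions two bonds form, C2-C8 and N3-C1, and no bond breaks. C2-N4 drops to a single bond, and C8-C1 drops to a double bond. Each product is a neutral five-membered ring with two adjacent nitrogen atoms. In that ring, N4 still bears the methyl group, N3 the trifluoroacetyl group and C8 the halogen, chlorine in the product of the chloro member and bromine in that of the bromo member.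

No structure is optimised anew for either level: the geometries are those of B3LYP-D3(BJ)/def2-SVP; all barriers here are electronic energies in the gas phase; for either member a barrier is the height above the separated molecules; no lower barrier is named where the two lie within 1.0 kcal/mol.

The chloro member comes to a barrier of 14.5 kcal/mol at B3LYP/def2-SVP, the bromo member to one of 13.6 kcal/mol, a gap of 0.9 kcal/mol: too close to call.

At B3LYP-D3(BJ)/def2-SVP one finds a barrier of 7.5 kcal/mol for the chloro member and of 6.4 kcal/mol for the bromo member: the two lie 1.1 kcal/mol apart, and the bromo member has the lower barrier.

Set against B3LYP/def2-SVP, B3LYP-D3(BJ)/def2-SVP moves the chloro member's barrier by -7.0 kcal/mol and the bromo member's by -7.2 kcal/mol; the gap between the two, counted as the bromo member's barrier less the chloro member's, changes from -0.9 kcal/mol to -1.1 kcal/mol, by 0.2 kcal/mol.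

For the 147 pairs counted in this class, which 168 reactions make up, the median size of a barrier's move is 8.2 kcal/mol, that of a gap's move 0.5 kcal/mol; 0.9 kcal/mol or less is the move of eight gaps in ten; where the gap is called at B3LYP/def2-SVP, in 104 pairs, the order holds at B3LYP-D3(BJ)/def2-SVP in 94, turns in none and is too close to call in 10; this pair is among those counted.

Turning to a further pair of the class, the gap at B3LYP/def2-SVP stands for the gap at B3LYP-D3(BJ)/def2-SVP, give or take 0.9 kcal/mol in eight cases of ten; against a gap's 0.5 kcal/mol, a barrier's own median move is 8.2 kcal/mol: twice as much or more; these numbers leave aside how near either level comes to the truth.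

With 0.2 kcal/mol, the move of this pair's gap lies within the allowance of 0.9 kcal/mol; and an order that cannot be called at B3LYP/def2-SVP is called at B3LYP-D3(BJ)/def2-SVP: the lower barrier is the bromo member's.

How often such an estimate holds was counted on some computed cases of the class; for further cases it may hold less often.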